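`COC(=O)[C:9](C)=[N+:5]=[N-:2].C[C:3]#[C:1]CO`

Look first at what sits on the reacting atoms. C9, the diazo carbon, carries a methyl group and a methyl ester group, and it is bonded to N5, which is bonded to the terminal N2. In the other partner, C3 carries a methyl group, C1 carries a hydroxymethyl group, and a triple bond joins them. Here is the step as drawn: `COC(=O)[C:9](C)=[N+:5]=[N-:2].C[C:3]#[C:1]CO>>COC(=O)[C@:9]1(C)[N:5]=[N:2][C:1](CO)=[C:3]1C`. As drawn, from left to right, this step is a 1,3-dipolar cycloaddition of a diazo compound to an alkyne. What has to change? Two bonds form, C9-C3 and N2-C1. C9-N5 drops to a single bond, and the triple bond C3-C1 becomes a double bond. The product carries a five-membered ring.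

What would you guess from the structures alone? The forecaster reasoned that the ester group would pull down the frontier orbitals of the dipole. It expected the occupied orbital of the alkyne to donate into them. It argued that the methyl and hydroxymethyl groups would be mild donors, so the electronic match should be moderate. It thought that joining C9 to the methyl-bearing C3 would add some cost to the approach. It expected a barrier somewhat above those of well-matched diazo ester additions. For the overall step, the forecaster expected the trade of two pi bonds for two sigma bonds to be strongly exothermic. It reasoned that the product would bring only limited stabilization, and that the diazo partner would give up the delocalization of its dipole.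

Now to the calculation. Here the level is ωB97M-V/def2-TZVP//B3LYP-D3(BJ)/def2-SVP in the gas phase, energies are told in electronic energy and a barrier is measured from the separated molecules, save where something else is named. The calculation gives a 17.9 kcal/mol barrier at ωB97M-V/def2-TZVP//B3LYP-D3(BJ)/def2-SVP in the gas phase, in electronic energy, above the separated molecules. The blind forecast of 20.0 kcal/mol for the barrier in electronic energy above the separated molecules at ωB97M-V/def2-TZVP//B3LYP-D3(BJ)/def2-SVP in the gas phase lies 2.1 kcal/mol over the calculated value.

But which energy do you mean by the barrier? Zero-point energy is the vibrational energy that a molecule keeps even at absolute zero. Include it and you reach a 19.2 kcal/mol barrier at ωB97M-V/def2-TZVP//B3LYP-D3(BJ)/def2-SVP in the gas phase, in electronic energy with zero-point energy, above the separated molecules. Enthalpy brings you to an 18.4 kcal/mol barrier at ωB97M-V/def2-TZVP//B3LYP-D3(BJ)/def2-SVP in the gas phase, in enthalpy, above the separated molecules. Next comes free energy, with a 34.0 kcal/mol barrier at ωB97M-V/def2-TZVP//B3LYP-D3(BJ)/def2-SVP in the gas phase, in free energy (harmonic, 1 atm), above the separated molecules. What about the low modes? Their treatment after Grimme yields a 33.7 kcal/mol barrier at ωB97M-V/def2-TZVP//B3LYP-D3(BJ)/def2-SVP in the gas phase, in free energy (low modes after Grimme, 1 atm), above the separated molecules. Switch the standard state and you find a 32.1 kcal/mol barrier at ωB97M-V/def2-TZVP//B3LYP-D3(BJ)/def2-SVP in the gas phase, in free energy (harmonic, 1 M), above the separated molecules. With both choices made, you arrive at a 31.8 kcal/mol barrier at ωB97M-V/def2-TZVP//B3LYP-D3(BJ)/def2-SVP in the gas phase, in free energy (low modes after Grimme, 1 M), above the separated molecules.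

Where does the count begin? Start it elsewhere and the saddle point stands at a 24.8 kcal/mol barrier at ωB97M-V/def2-TZVP//B3LYP-D3(BJ)/def2-SVP in the gas phase, in electronic energy, above the complex of the two partners. In free energy, the same zero yields a 27.0 kcal/mol barrier at ωB97M-V/def2-TZVP//B3LYP-D3(BJ)/def2-SVP in the gas phase, in free energy (harmonic, 1 atm), above the complex of the two partners. Counted from the complex of the two partners the barrier in electronic energy at B3LYP-D3(BJ)/def2-SVP in the gas phase is 10.5 kcal/mol higher than counted from the separated molecules. Keep basis-set superposition in mind: with a double-zeta basis, partners that sit close use each other's basis functions, so the complex and the saddle point both come out a few kcal/mol too low relative to the separated molecules.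

Where does the step lead? The path has a -37.2 kcal/mol reaction energy at B3LYP-D3(BJ)/def2-SVP in the gas phase, in electronic energy, between the minima at the two ends of the path. The step shows a -43.9 kcal/mol reaction energy at ωB97M-V/def2-TZVP//B3LYP-D3(BJ)/def2-SVP in the gas phase, in electronic energy, between the minima at the two ends of the path. The calculation reports a -50.8 kcal/mol reaction energy at ωB97M-V/def2-TZVP//B3LYP-D3(BJ)/def2-SVP in the gas phase, in electronic energy, between the separate, relaxed molecules of the two sides. The blind forecast of -38.0 kcal/mol for the reaction energy in electronic energy between the separate, relaxed molecules of the two sides at ωB97M-V/def2-TZVP//B3LYP-D3(BJ)/def2-SVP in the gas phase lies 12.8 kcal/mol over the calculated value.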